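`C1CC1[N+:2](=[CH2:4])[O-:1].COC[N:3]=[CH2:6]`

Which bonds between the labelled atoms C4, C6, O1 and N3 have to be made, and which have to be broken, in `C1CC1[N+:2](=[CH2:4])[O-:1].COC[N:3]=[CH2:6]>>COC[N:3]1[O:1][N:2](C2CC2)[CH2:4][CH2:6]1`?

As drawn, from left to right, this step is a 1,3-dipolar cycloaddition of a nitrone to an imine. This way round is one of two ways in which these two partners could add; calculation alone does not settle which way such partners take in an experiment.

What are the two molecules on the left? The nitrone `[CH2:4]=[N+:2]([O-:1])C1CC1` has a positively charged nitrogen, N2, with a double bond to the methylene carbon C4, a single bond to the negatively charged oxygen O1, and a single bond to a cyclopropyl ring. The imine `[CH2:6]=[N:3]COC` has a double bond between N3 and the methylene carbon C6, and N3 bears a methoxymethyl group.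

Which bonds are new on the right? C4-C6 forms between the two methylene carbons, and O1-N3 forms between the nitrone's oxygen and the imine's nitrogen.

What has become of the two double bonds? C4-N2 drops to a single bond, and C6-N3 drops to a single bond. Each pair of atoms stays bonded.

What is the product? The product `COC[N:3]1[CH2:6][CH2:4][N:2](C2CC2)[O:1]1` is one neutral molecule built on a five-membered ring of one oxygen, two nitrogens and two carbons. Going round it, the atoms are N3, O1, N2, C4 and C6, and C6 is bonded to N3.

Both levels are run on one set of geometries, from B3LYP-D3(BJ)/def2-SVP; a reaction energy is the difference between the separate, relaxed molecules of the two sides; the energies are electronic, in the gas phase. This step's reaction energy is -1.1 kcal/mol at B3LYP-D3(BJ)/def2-SVP and -3.4 kcal/mol at ωB97M-V/def2-TZVP: a shift of -2.3 kcal/mol. Over 73 counted steps of this class, the median shift is -2.9 kcal/mol and eight of ten fall between -5.4 kcal/mol and -1.5 kcal/mol; this step is not among those counted; it lies inside that span. As to a further step of the class, take 2.9 kcal/mol off the value at B3LYP-D3(BJ)/def2-SVP, and the result estimates its reaction energy at ωB97M-V/def2-TZVP, usually to within 2.5 kcal/mol (how far the span above reaches from its median); the margin is on the shift between the two levels alone, not on how accurate either level is. On this step: -1.1 kcal/mol less 2.9 kcal/mol gives -4.0 kcal/mol, against -3.4 kcal/mol at ωB97M-V/def2-TZVP, a gap of 0.6 kcal/mol, inside the margin.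

How often such an estimate holds was counted on some computed cases of the class; for further cases it may hold less often.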